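How high is the barrier of this step, and how much does that number depend on the level of theory?

Let us start with the bonds. In `Cl[C:4]([CH:1]=[CH2:9])=[CH2:2].COC(=O)C[CH:8]=[O:3]>>COC(=O)C[C@@H:8]1[CH2:9][CH:1]=[C:4](Cl)[CH2:2][O:3]1` two bonds form, C9-C8 and C2-O3. Alongside them, C8-O3, C9-C1 and C4-C2 each drop to a single bond, and C1-C4 rises to a double bond. The chlorine stays on C4, and the ester group stays on the chain attached to C8. Follow the new ring of the product around and you pass C8, C9, C1, C4, C2 and O3, six atoms closed through the oxygen.

As drawn, from left to right, this step is a hetero-Diels-Alder reaction of a diene with a heterodienophile.

At the saddle point the reacting atoms form a ring of six atoms, and its shape is endo. That saddle point and the minima on both sides were optimised at B3LYP-D3(BJ)/def2-SVP. The calculations at M06-2X/6-31G(d) and ωB97X-D/def2-TZVP are single points on those same geometries. That leaves two open questions for you to keep in mind. How high is the barrier at each level? And how far apart do the levels put it?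

We need a convention before any energy: the level is B3LYP-D3(BJ)/def2-SVP in the gas phase, the energies are given in electronic energy and a barrier is counted from the separated molecules, unless something else is named.

Take the shifts one at a time, beginning with the first single point. With B3LYP-D3(BJ)/def2-SVP as the reference, M06-2X/6-31G(d)//B3LYP-D3(BJ)/def2-SVP gives a barrier, counted from the separated molecules, that is 1.9 kcal/mol higher, in electronic energy in the gas phase. Now the second single point: with B3LYP-D3(BJ)/def2-SVP as the reference, ωB97X-D/def2-TZVP//B3LYP-D3(BJ)/def2-SVP gives a barrier, counted from the separated molecules, that is 7.1 kcal/mol higher, in electronic energy in the gas phase.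

With both shifts in hand, you can ask for the barriers themselves. The barrier in electronic energy above the separated molecules in the gas phase, always with the saddle point and the minima on both sides as optimised at B3LYP-D3(BJ)/def2-SVP, comes to 18.7 kcal/mol at B3LYP-D3(BJ)/def2-SVP, 20.6 kcal/mol at M06-2X/6-31G(d) and 25.8 kcal/mol at ωB97X-D/def2-TZVP.

Now look at the far end of the path, where the product stands. How does it lie relative to the two separate starting molecules? For the step as a whole, the calculation gives a reaction energy of -29.8 kcal/mol at B3LYP-D3(BJ)/def2-SVP in the gas phase, in electronic energy, between the separate, relaxed molecules of the two sides. Next comes a reaction energy of -36.8 kcal/mol at M06-2X/6-31G(d)//B3LYP-D3(BJ)/def2-SVP in the gas phase, in electronic energy, between the separate, relaxed molecules of the two sides. The remaining single point brings a reaction energy of -29.1 kcal/mol at ωB97X-D/def2-TZVP//B3LYP-D3(BJ)/def2-SVP in the gas phase, in electronic energy, between the separate, relaxed molecules of the two sides.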